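The forecaster could see the two structures and the bonds that change. It could see no number of the calculation. I sit down in the same seat and read the step from left to right: `C/[CH:7]=[CH:6]/[CH:3]=[CH2:8].FC[CH:9]=[O:4]>>C[C@H:7]1[CH:6]=[CH:3][CH2:8][O:4][C@@H:9]1CF`.

The step drawn here, read from left to right, is a hetero-Diels-Alder reaction of a diene with a heterodienophile.

Partner A is `[CH2:8]=[CH:3]/[CH:6]=[CH:7]/C`, which bears C3, C6, C7 and C8, and partner B is `[O:4]=[CH:9]CF`, which bears O4 and C9.

I read the drawing slowly. C7 carries the methyl group. C9 carries the fluoromethyl group. C7-C9 forms. C8-O4 forms. That closes a ring of six atoms in the product: C7, C6, C3, C8, O4 and C9. C6-C3 rises to a double bond. C7-C6, C3-C8 and C9-O4 each drop to a single bond. That is all the drawing gives me.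

Now the reasoning from the structures alone. The forecaster judged the carbonyl a poor partner for a diene in the absence of an acid activator. It reasoned that the fluoromethyl group on C9 would help only modestly. The forecaster expected a hard thermal process. It reasoned that uniting two molecules would put an entropy cost on top of the electronic barrier. The forecaster inferred its free energy of activation from those two terms.

Next came the lengths. The forecaster reasoned that the methyl group would make C7 the natural partner for C9, but was probably mistaken, since a methyl there tends to make the far end, C8, the more nucleophilic one. It expected C7-C9 to be the tighter contact at the saddle point. The forecaster thought oxygen would be the weaker terminus. It expected C8-O4 to stay the longer of the two contacts.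

Last came the look of the saddle point. The forecaster reasoned that both bonds would still be stretched beyond their final lengths. It concluded that the transition state would be central, neither early nor late.

I leave the reasoning there and turn to the calculation. I will take it in a fixed order: the climb, the orbitals, the lengths, then the look of the saddle point.

Unless something else is named, an energy here is a free energy (harmonic, 1 atm) at ωB97M-V/def2-TZVP on geometries from B3LYP-D3(BJ)/def2-SVP in the gas phase and a barrier is counted from the separated molecules. The transition state computed for this step is the exo one; the endo one lies lower in energy.

The path has a single stage. How high is that climb? The calculation gives a 42.5 kcal/mol barrier above the separated molecules, in free energy (harmonic, 1 atm) at ωB97M-V/def2-TZVP//B3LYP-D3(BJ)/def2-SVP in the gas phase. The blind forecast of 32.0 kcal/mol for the barrier in free energy (harmonic, 1 atm) above the separated molecules at ωB97M-V/def2-TZVP//B3LYP-D3(BJ)/def2-SVP in the gas phase came out 10.5 kcal/mol too low. Across the whole step it has a reaction energy of -7.6 kcal/mol between the separate, relaxed molecules of the two sides, in free energy (harmonic, 1 atm) at ωB97M-V/def2-TZVP//B3LYP-D3(BJ)/def2-SVP in the gas phase.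

Which orbitals face each other? Partner A offers the HOMO of partner A at -6.2 eV at B3LYP-D3(BJ)/def2-SVP, and partner B offers the LUMO of partner B at -1.3 eV at B3LYP-D3(BJ)/def2-SVP. Now I swap the roles. Partner B offers the HOMO of partner B at -7.5 eV at B3LYP-D3(BJ)/def2-SVP, and partner A offers the LUMO of partner A at -0.8 eV at B3LYP-D3(BJ)/def2-SVP. The gap from the HOMO of partner A to the LUMO of partner B at B3LYP-D3(BJ)/def2-SVP, 4.9 eV, is smaller than the gap from the HOMO of partner B to the LUMO of partner A at B3LYP-D3(BJ)/def2-SVP, 6.7 eV.

On to the geometry. The optimised structure has C7-C9 at 2.12 Å at the transition state. The forecast of 2.08 Å for C7-C9 came out 0.04 Å too short, which counts as a hit. The other new bond stands at C8-O4 at 1.99 Å. The forecast of 2.32 Å for C8-O4 came out 0.33 Å too long. Where do these two bonds finish? The computed structures have C7-C9 at 1.54 Å at the product end of the path and C8-O4 at 1.41 Å.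

I look at the motion across the saddle point next. It comes with a single imaginary frequency of 528i cm-1. C7-C9 makes up 52% of the stretching of the two forming bonds in the imaginary mode, and C8-O4 makes up 48% of the stretching of the two forming bonds in the imaginary mode.

Now the look of the saddle point. By bond order is meant the Wiberg bond order in the IAO basis, by charge the IAO charge, at B3LYP-D3(BJ)/def2-SVP. The new bonds carry a C7-C9 bond order of 0.43 at the transition state and a C8-O4 bond order of 0.38. In the old framework I read a C6-C3 bond order of 1.42 and a C7-C6 bond order of 1.41. Next to these stand a C3-C8 bond order of 1.45 and a C9-O4 bond order of 1.44. I put the new bonds on a scale. C7-C9 stands at 44% of its change in bond order, and C8-O4 stands at 39% of its change in bond order. On average the two forming bonds stand at 41% of their change in bond order. The optimised structure has a synchronicity of 0.94 at the transition state. Along the path C7-C9 and C8-O4 change together. The blind forecast that the transition state would be central holds: the saddle point is central.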